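`C/[N:2]=[N:6]/[N:3]=[C:7](\N)O`

Look at the open chain with me. The forecaster pictured the four atoms N2, N6, N3 and C7 folding round until the two ends meet. The starting molecule is `C/[N:2]=[N:6]/[N:3]=[C:7](\N)O`, and what it becomes is `C[N:2]1[N:6]=[N:3][C:7]1(N)O`. Read the drawn structures and you see what has to happen. C7-N2 forms, and that closes a ring of four atoms as drawn. C7-N3 drops to a single bond. N6-N3 rises to a double bond. N6-N2 drops to a single bond. C7 carries an amino group and a hydroxyl group, and N2 carries a methyl group.

What did the forecaster make of that? The forecaster reasoned that closing the chain would give up the conjugation along it. It reasoned that a small ring with three neighbouring nitrogens would push their lone pairs close to one another. The forecaster concluded that the closure should cost energy, and it inferred that the transition state should therefore lie late, with the new bond already largely developed. The forecaster thought that the amino and hydroxyl groups would feed their lone pairs into C7, and it thought that this would make C7 a poorer target for the lone pair of N2. The methyl group was expected to do little. From these points the forecaster guessed a high barrier. For a late geometry it expected the forming bond to be stretched only moderately beyond its final length.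

Now to the calculation, and we begin with geometry. How close have the two ends come? The optimised saddle point, where the reacting atoms form a ring of four atoms, shows a C7-N2 distance of 1.87 Å at the transition state, against a C7-N2 distance of 1.54 Å at the product end of the path. On this distance, the blind forecast of 1.95 Å for C7-N2 at the transition state is 0.08 Å longer than the calculated value and counts as a hit.

Next you want to know how the bonding is shared out around the ring. One convention for that: bond orders are Wiberg bond orders in the IAO basis and charges are IAO charges, at B3LYP-D3(BJ)/def2-SVP. The new contact has a bond order of 0.48 for C7-N2 at the transition state, and beside it stands a bond order of 1.01 for C7-N3. The two nitrogen-nitrogen bonds show a bond order of 1.54 for N6-N3 and a bond order of 1.40 for N6-N2. Where does that put the new bond on its way? C7-N2 stands at 54% of its change in bond order. As for the path itself, the path has a single stage. The blind forecast that the transition state would be late does not hold: the transition state is central.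

What remains is the energy. A word on bookkeeping: barriers are counted from the minimum at the reactant end of the path; unless something else is named they are given in electronic energy, in the gas phase, at ωB97M-V/def2-TZVP//B3LYP-D3(BJ)/def2-SVP. Between the two ends, the computation finds a reaction energy in electronic energy between the minima at the two ends of the path at ωB97M-V/def2-TZVP//B3LYP-D3(BJ)/def2-SVP in the gas phase that comes to 20.4 kcal/mol. And how high is the climb? For this ring closure the result is a barrier of 30.5 kcal/mol in electronic energy above the minimum at the reactant end of the path at ωB97M-V/def2-TZVP//B3LYP-D3(BJ)/def2-SVP in the gas phase. Set against that number, the blind forecast of 40.0 kcal/mol for the barrier in electronic energy above the minimum at the reactant end of the path at ωB97M-V/def2-TZVP//B3LYP-D3(BJ)/def2-SVP in the gas phase lies 9.5 kcal/mol over the calculated value.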